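`C/[N+:5]([CH2-:7])=[CH:2]/C#N.C[CH:9]=[CH2:1]`

Student: How much does the barrier of this cycloaddition depend on the level at which it is evaluated?

Tutor: Start with the bonds. C2-C9 forms and C7-C1 forms; these are the two new bonds of the step. Look at where the atoms sit. In `C/[N+:5]([CH2-:7])=[CH:2]/C#N` the methylene carbon C7 carries the formal negative charge, N5 carries the positive charge and a methyl group, and C2 bears the cyano group. In `C[CH:9]=[CH2:1]` C1 is the methylene end of the alkene and C9 is the carbon with the methyl group. C7 and C2 are both bonded to N5, and C1 is bonded to C9, so the new bonds close a ring of five atoms, and C9-C1 and N5-C2 each drop to a single bond. The product is `C[N:5]1[CH2:7][CH2:1][C@H:9](C)[C@H:2]1C#N`, in which the methyl-bearing carbon stands next to the cyano-bearing carbon. The transition state located for this step is the endo one.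

The saddle point and the minima on both sides were optimised at B3LYP-D3(BJ)/def2-SVP; each of the other levels is a single point on those structures. What does each of them give for the climb? And what for the energy of the whole step? A convention comes before any energy: unless something else is named, an energy here is an electronic energy at B3LYP-D3(BJ)/def2-SVP in the gas phase, and a barrier is counted from the separated molecules.

For the barriers, taken level by level, the barrier in electronic energy above the separated molecules in the gas phase, always with the saddle point and the minima on both sides as optimised at B3LYP-D3(BJ)/def2-SVP, comes to 1.3 kcal/mol at B3LYP-D3(BJ)/def2-SVP, 2.2 kcal/mol at PBE0-D3(BJ)/def2-TZVP and 3.0 kcal/mol at ωB97X-D/def2-SVP.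

Now the energy of the whole step. At the geometry's own level the ring closure has a reaction energy of -57.6 kcal/mol in electronic energy between the separate, relaxed molecules of the two sides at B3LYP-D3(BJ)/def2-SVP in the gas phase. The next level yields a reaction energy of -62.7 kcal/mol in electronic energy between the separate, relaxed molecules of the two sides at PBE0-D3(BJ)/def2-TZVP//B3LYP-D3(BJ)/def2-SVP in the gas phase. The remaining one yields a reaction energy of -67.8 kcal/mol in electronic energy between the separate, relaxed molecules of the two sides at ωB97X-D/def2-SVP//B3LYP-D3(BJ)/def2-SVP in the gas phase.

That leaves the shifts of the barrier, in the same order of levels. Set against B3LYP-D3(BJ)/def2-SVP, PBE0-D3(BJ)/def2-TZVP//B3LYP-D3(BJ)/def2-SVP moves the barrier, counted from the separated molecules, by 0.9 kcal/mol, which counts as about the same, both in electronic energy in the gas phase. Set against B3LYP-D3(BJ)/def2-SVP, ωB97X-D/def2-SVP//B3LYP-D3(BJ)/def2-SVP raises the barrier, counted from the separated molecules, by 1.7 kcal/mol, both in electronic energy in the gas phase.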